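Start with the drawing, the way you would at the hood before setting anything up. The azide `N#CC[N:1]=[N+:6]=[N-:3]` has three nitrogens in a row. N1 carries a cyanomethyl group, N6 stands in the middle with the formal plus charge, and N3 at the end of the chain has the formal minus charge and carries no group at all. The alkene `[CH2:2]=[CH:5]CC#N` has two carbons in its double bond. C5 bears a cyanomethyl group of the same kind, with one methylene between the double bond and the cyano group, and C2 is a bare methylene end. Each partner thus brings one reacting atom with the group on it and one reacting atom without it.

Two ways of joining them follow from that. One path, the substituted carbon at terminal nitrogen path, is `N#CC[N:1]=[N+:6]=[N-:3].N#CC[CH:5]=[CH2:2]>>N#CC[N:1]1[N:6]=[N:3][C@@H:5](CC#N)[CH2:2]1`: N1-C2 forms and N3-C5 forms. Its product is `N#CC[C@H:5]1[CH2:2][N:1](CC#N)[N:6]=[N:3]1`, a five-membered ring in which the ring methylene C2 stands between N1 and C5. The other path, the substituted carbon at substituted nitrogen path, is `N#CC[N:1]=[N+:6]=[N-:3].N#CC[CH:5]=[CH2:2]>>N#CC[N:1]1[N:6]=[N:3][CH2:2][C@H:5]1CC#N`: N1-C5 forms and N3-C2 forms. Its product is `N#CC[C@@H:5]1[CH2:2][N:3]=[N:6][N:1]1CC#N`, again a five-membered ring, and here the two cyanomethyl groups stand on the neighbouring ring atoms N1 and C5. On both paths C2-C5 drops to a single bond and N1-N6 drops to a single bond.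

What would one expect from the structures alone? The forecaster reasoned that N3 would carry the largest share of both the donor and the acceptor orbital of the azide, but was mistaken about the donor orbital, which is largest on the substituted nitrogen N1. It reasoned that C2 would carry the larger orbital lobe on the alkene side and would be the more exposed end. The forecaster thought that the pairing of N3 with C2 and N1 with C5 would be the electronically preferred one. That pairing would set the two cyanomethyl groups side by side. The forecaster judged that both groups were small and flexible enough to let the orbital preference outweigh this. The forecaster expected that the path forming N1-C5 and N3-C2 would have the lower barrier.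

Barriers are counted from the separated molecules; unless something else is named they are given in electronic energy, in the gas phase, at ωB97M-V/def2-TZVP//B3LYP-D3(BJ)/def2-SVP. The blind forecast that the substituted carbon at substituted nitrogen path would have the lower barrier does not hold: the barrier in electronic energy above the separated molecules at ωB97M-V/def2-TZVP//B3LYP-D3(BJ)/def2-SVP in the gas phase on the substituted carbon at substituted nitrogen path, 16.4 kcal/mol, and that on the substituted carbon at terminal nitrogen path, 17.0 kcal/mol, are about the same.

Now to the two saddle points, where the reacting atoms form a ring of five atoms on either path. Take the path that pairs N1 with C2 and N3 with C5: its optimised structure shows lengths of 2.11 Å for N1-C2 and 2.16 Å for N3-C5 at the transition state of the substituted carbon at terminal nitrogen path. The path that pairs N1 with C5 and N3 with C2 has lengths of 2.17 Å for N1-C5 and 2.11 Å for N3-C2 at the transition state of the substituted carbon at substituted nitrogen path.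

With both geometries in hand, back to the two barriers. The barrier in electronic energy above the separated molecules at ωB97M-V/def2-TZVP//B3LYP-D3(BJ)/def2-SVP in the gas phase of the substituted carbon at terminal nitrogen path and that of the substituted carbon at substituted nitrogen path lie 0.6 kcal/mol apart, which counts as about the same. The substituted carbon at substituted nitrogen path and the substituted carbon at terminal nitrogen path lie too close to name a winner.

That leaves the question of what the two saddle points look like in terms of bonding. Bond orders are Wiberg bond orders in the IAO basis, at B3LYP-D3(BJ)/def2-SVP. On that scale, the mean share of their change in bond order that the two forming bonds have made at the transition state of the substituted carbon at substituted nitrogen path, 36%, and that at the transition state of the substituted carbon at terminal nitrogen path, 37%, are about the same. The transition state is early in both paths.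

Do the two new bonds keep pace with each other on each path? The synchronicity at the transition state of the substituted carbon at terminal nitrogen path, 0.99, is larger than that at the transition state of the substituted carbon at substituted nitrogen path, 0.93. Bond by bond, N1-C2 and N3-C5 are about equally far along at the transition state of the substituted carbon at terminal nitrogen path.

The two ring products come next: the reaction energy in electronic energy between the separate, relaxed molecules of the two sides at ωB97M-V/def2-TZVP//B3LYP-D3(BJ)/def2-SVP in the gas phase on the substituted carbon at substituted nitrogen path, -33.5 kcal/mol, and that on the substituted carbon at terminal nitrogen path, -34.1 kcal/mol, are about the same.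

A second pair of barriers stands beside the first: the barrier in electronic energy above the separated molecules at B3LYP-D3(BJ)/def2-SVP in the gas phase on the substituted carbon at substituted nitrogen path, 9.9 kcal/mol, and that on the substituted carbon at terminal nitrogen path, 10.6 kcal/mol, are about the same.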